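In the step `O=C1C=C2[C@@](C[C@@H](O2)C(C)(O)C)(C[C@H]1C[CH:9]=[CH2:3])O.[N+:4]([O-:1])#[C:5]c1ccc(F)cc1>>c1cc([C:5]2[CH2:3][C@@H:9](C[C@@H]3C[C@@]4(O)C(=CC3=O)O[C@@H](C(O)(C)C)C4)[O:1][N:4]=2)ccc1F`, C3 is the terminal methylene carbon of the allyl side chain. C9 is the inner alkene carbon, and it bears one hydrogen and a methylene group. That methylene group is joined to the ring carbon next to the ketone carbonyl. C5 carries the fluorophenyl ring and is joined to N4, which is joined to O1. The ketone and both hydroxyl groups sit on atoms that carry no label.

In kind, the step is a cycloaddition of a nitrile oxide to a terminal alkene.

C3-C5 forms, C9-O1 forms, and C3-C9 turns into a single bond. C5-N4 is drawn as a double bond in the product. The product carries a new five-membered ring bearing the fluorophenyl group.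

The forecaster reasoned that the enone and the rest of the bicyclic core would be spectators. It expected the alkene to behave as an ordinary olefin. The forecaster reasoned that C5 and C3 would carry the main frontier orbital overlap. It thought that the terminal carbon would be open to C5. C9-O1 was expected to be the longer contact at the transition state, because O1 would have to approach the more substituted alkene carbon.

The forecaster argued that the barrier would have to pay for bending the linear dipole. It reasoned that a high-energy, reactive dipole would keep that barrier down. The forecaster assumed that attraction between the partners at the saddle point would lower the value. Contacts of the substrate's hydroxyl groups or carbonyl with the dipole oxygen or the aryl ring should lower it further.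

The origin of both energies and geometries is the neural network potential OrbMol v2. The potential imitates ωB97M-V with def2-TZVPD. Energies and geometries both carry a correction from a small network trained on similar steps at the potential's target DFT level. Barriers count from the separate molecules, as gas-phase electronic energy.

The optimised structure has 2.20 Å for C3-C5 and 2.33 Å for C9-O1 at the saddle point. The guess of 2.24 Å for C3-C5 ended up 0.04 Å too long. On the carbon-oxygen side, the guess of 2.42 Å for C9-O1 lay 0.09 Å too long.

GFN2-xTB gave charges and Wiberg bond orders. For the forming bonds the computation finds a bond order of 0.25 for C3-C5 at the saddle and a bond order of 0.17 for C9-O1. The bonds of the alkene and the nitrile oxide show a bond order of 1.70 for C3-C9, a bond order of 2.07 for C5-N4 and a bond order of 1.37 for N4-O1.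

Which partner gives up electrons in this structure? The substrate has given up electron density at the saddle point, and the fluorophenyl nitrile oxide has taken up electron density at the saddle point.

How high does the saddle point stand? The computed answer is a barrier of 11.4 kcal/mol. The blind forecast of 10.0 kcal/mol for the barrier lay 1.4 kcal/mol too low. The path was traced from a single starting conformer.

On the product side stands a -53.6 kcal/mol reaction energy, between the isolated, relaxed molecules of both sides. The drawing leaves out a hydrogen bond from a hydroxyl hydrogen of the substrate to O1, present at the start.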